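`C[C:8]1=[CH:5][CH2:3][CH:7]=[C:6](c2cc(F)cc(F)c2)[CH2:9]1`

A methyl group stands on C8 and a difluorophenyl group on C6, and each of these two ring carbons is bonded to C9, a methylene carbon. The other methylene carbon, C3, has C5 and C7 as neighbours, and each of those bears one hydrogen and no substituent. The two fluorine atoms stand meta to the aryl carbon bonded to C6.

The reaction as drawn is `C[C:8]1=[CH:5][CH2:3][CH:7]=[C:6](c2cc(F)cc(F)c2)[CH2:9]1>>C[c:8]1[cH:5][cH:3][cH:7][c:6](-c2cc(F)cc(F)c2)[cH:9]1.[H][H]`. As drawn, from left to right, this step is a loss of dihydrogen from a cyclohexa-1,4-diene to an arene.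

Which molecules are these? The reactant, `C[C:8]1=[CH:5][CH2:3][CH:7]=[C:6](c2cc(F)cc(F)c2)[CH2:9]1`, is a six-membered carbon ring with two double bonds, C5-C8 and C6-C7. Its methylene carbons C3 and C9 are joined through C5 and C8 on one path round the ring, and through C7 and C6 on the other. The two products are `Cc1cccc(-c2cc(F)cc(F)c2)c1` and dihydrogen, `[H][H]`.

Which bonds break and which form? Two bonds break: H3-C3 and C9-H9. One bond forms: H3-H9, which joins the hydrogen from C3 to the hydrogen from C9. The ring keeps its six carbons.

What changes in the ring bonds? C5-C8 and C6-C7, drawn double in the reactant, lose double-bond character. C3-C5, C3-C7, C8-C9 and C9-C6, drawn single in the reactant, gain double-bond character.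

What is new in the product? The six-membered ring is now a benzene ring, in which C3 and C9 each bear one hydrogen, and the hydrogens H3 and H9 have left as one molecule.

Both barriers are electronic energies in the gas phase, counted from the reactant at its lowest located minimum, on geometries from B3LYP-D3(BJ)/def2-SVP. -2.3 kcal/mol: by so much this step's barrier moves from B3LYP/def2-SVP, 48.8 kcal/mol, to B3LYP-D3(BJ)/def2-SVP, 46.5 kcal/mol. Of its class 73 steps are computed alike: for them that move has a median of -2.3 kcal/mol, and eight of ten lie between -2.5 kcal/mol and -1.8 kcal/mol: this step lies inside that span. A next step of this class computed alike: its barrier at B3LYP/def2-SVP plus the class's median, give or take 0.5 kcal/mol, is what to expect at B3LYP-D3(BJ)/def2-SVP: it held in eight of ten or more of these steps. On this step itself 48.8 kcal/mol with the median added gives 46.5 kcal/mol, 0.0 kcal/mol from the 46.5 kcal/mol at B3LYP-D3(BJ)/def2-SVP: within that allowance.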